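Student: How high is the barrier for this step, `c1c2c(ccc1OC)c(Cc1ccc(cc1)F)cc[c:4]2[CH:3]CC.[CH2:5]=[CH:2]S(=O)(=O)c1ccccc1>>c12c(cc(OC)cc2)[c:4](ccc1Cc1ccc(cc1)F)[C@@H:3](CC)[CH2:5][CH:2]S(c1ccccc1)(=O)=O`, and how far apart are C3 and C5 at the top?

Tutor: The forecaster thought of the radical at C3 as delocalised into the naphthalene ring through C4. The change drawn is an attack of a carbon radical on an alkene that carries an acceptor group. Reading the structures, C3-C5 is the new bond, C5-C2 falls to a single bond, and the unpaired electron sits on C2 beside the sulfonyl group.

Now take the height of the barrier. The forecaster reasoned that the naphthyl system and its methoxy group would make the radical fairly nucleophilic. A polar match with the electron-poor alkene should then lower the barrier through partial charge transfer toward the sulfone. Against that, the stabilisation of the radical and the ethyl group at C3 should raise the barrier. C3 would also have to begin to pyramidalise and twist partly out of conjugation with the ring. The forecaster argued that two large aromatic partners should stack and bind in the gas phase. Much of that attraction should be lost or reorganised at the transition state, so a barrier counted from the bound pair should be larger than one counted from separated partners.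

Next comes the distance between the two carbons. The forecaster reasoned that the step would be only modestly exothermic. The extended delocalisation of the starting radical should be lost, and the sulfonyl group should stabilise the product radical only weakly. A stabilised radical and that moderate energy release should give a moderately early transition state. The forming bond should then have a distance typical of radical additions to activated alkenes, or slightly shorter than with very reactive radicals.

So what does the calculation say? Gas-phase electronic energy is meant, measured from the two partners' complex. Behind geometries and energies stands OrbMol v2, which is a neural network potential. For the whole step it gives a reaction energy of -12.3 kcal/mol, between the path's two minima. The step faces a 9.0 kcal/mol barrier; the blind guess of 13.0 kcal/mol for the barrier was 4.0 kcal/mol too high. The barrier starts from a single conformer and arrangement of the partners, and a lower one is not ruled out.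

Let us turn to the bonds. The alkene bond shows C5-C2 at 1.32 Å at the reactant end, C5-C2 at 1.36 Å in the transition structure and C5-C2 at 1.48 Å at the product end of the path. The link from the radical carbon into the ring shows C3-C4 at 1.39 Å at the path's reactant end, C3-C4 at 1.44 Å in the transition structure and C3-C4 at 1.52 Å at the product end of the path. That leaves the new bond, seen with C3-C5 of length 1.55 Å at the end of the path. Your second question has its answer in C3-C5 at 2.15 Å at the saddle point. The guess of 2.27 Å for C3-C5 turned out 0.12 Å too long. The potential approximates ωB97M-V/def2-TZVPD.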